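A student asks: how close can somebody come to this transition state from the drawn structures alone, with the calculation still unseen?

Let us begin with what the forecaster could see and what it could not. It had the structures, the bonds that change, the level, the medium and the question; it saw no number of the calculation. Start where it started, with the step as drawn: `O=C1CC[N+:7](=[CH2:6])[N-:2]1.CNC(=O)[CH:1]=[CH2:8]>>CNC(=O)[C@H:1]1[CH2:6][N:7]2CCC(=O)[N:2]2[CH2:8]1`. As drawn, from left to right, this step is a 1,3-dipolar cycloaddition of an azomethine imine to an alkene. Partner A is `[CH2:6]=[N+:7]1CCC(=O)[N-:2]1`, which bears N2, C6 and N7, and partner B is `[CH2:8]=[CH:1]C(=O)NC`, which bears C1 and C8.

Read the drawing slowly. In partner A, C6 is the methylene carbon on N7, and N2, bonded to N7, stands next to the ring carbonyl. In partner B, C1 carries the methylcarbamoyl group and C8 is the terminal alkene carbon. Two bonds form, C6-C1 and N2-C8. C6-N7 drops to a single bond, and C1-C8 drops to a single bond as well. The product holds two five-membered rings that share the nitrogen-nitrogen bond.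

From these structures the forecaster reasoned that electrons would flow from the dipole into the alkene. It reasoned that N2 would be the most nucleophilic end of partner A and would reach for C8. The forecaster thought C8 the better electrophile and C1 the poorer one. It expected C6 to pair with C1 and expected that bond to be the less developed of the two at the transition state. The forecaster judged partner A a reactive dipole and partner B a good acceptor, and it reasoned from that pairing to a figure for the barrier. Both forming bonds should still be long at the transition state, so the forecaster concluded that this point would be central.

Now the calculation. The setting, unless another is named: electronic energy, ωB97M-V/def2-TZVP//B3LYP-D3(BJ)/def2-SVP, the gas phase, with a barrier measured from the complex of the two partners. The path runs in one stage, and the transition state has a single imaginary frequency of 387i cm-1.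

How high is the pass? The calculation arrives at a barrier that comes to 12.5 kcal/mol in electronic energy above the complex of the two partners at ωB97M-V/def2-TZVP//B3LYP-D3(BJ)/def2-SVP in the gas phase. The blind forecast of 12.5 kcal/mol for the barrier in electronic energy above the complex of the two partners at ωB97M-V/def2-TZVP//B3LYP-D3(BJ)/def2-SVP in the gas phase is exactly the calculated value and counts as a hit. Over the full path there is a reaction energy of -35.8 kcal/mol in electronic energy between the minima at the two ends of the path at ωB97M-V/def2-TZVP//B3LYP-D3(BJ)/def2-SVP in the gas phase.

What of the two new bonds? The optimised structure has a C6-C1 distance of 2.24 Å at the transition state. The forecast of 2.50 Å for C6-C1 is 0.26 Å longer than the calculated value. Its companion bond comes in at an N2-C8 distance of 2.06 Å. The forecast of 2.12 Å for N2-C8 is 0.06 Å longer than the calculated value and counts as a hit. The finished ring has a C6-C1 distance of 1.54 Å at the product end of the path and an N2-C8 distance of 1.44 Å. Turning to the motion over the saddle point, C6-C1 makes up 62% of the stretching of the two forming bonds in the imaginary mode, and N2-C8 makes up 38% of the stretching of the two forming bonds in the imaginary mode.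

Next come the electrons. The bond orders are of Wiberg's kind, in the IAO basis and the charges are IAO charges, at B3LYP-D3(BJ)/def2-SVP. Between the partners, partner A has given up 0.08 e of charge at the transition state, and partner B has taken up 0.08 e of charge at the transition state. As for the frontier orbitals, the gap from the HOMO of partner A to the LUMO of partner B at B3LYP-D3(BJ)/def2-SVP, 5.2 eV, and the gap from the HOMO of partner B to the LUMO of partner A at B3LYP-D3(BJ)/def2-SVP, 5.2 eV, are about the same.

What does it cost to reshape the two molecules? Here the electronic distortion energy of partner A at B3LYP-D3(BJ)/def2-SVP in the gas phase, 12.5 kcal/mol, is larger than that of partner B, 9.7 kcal/mol. Set against that cost stands an electronic interaction energy of -23.7 kcal/mol between the two distorted partners at the transition state at B3LYP-D3(BJ)/def2-SVP in the gas phase.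

Last comes the look of the transition state. The two drawn double bonds show a bond order of 1.40 for C6-N7 at the transition state and a bond order of 1.44 for C1-C8. The forming bonds show a bond order of 0.35 for C6-C1 and a bond order of 0.42 for N2-C8. How far have these come? C6-C1 has covered 34% of the way to its product bond order, and N2-C8 has covered 40% of the way to its product bond order. The two forming bonds have made 37% of their change in bond order on average, with a synchronicity of 0.93 at the transition state. The blind forecast that the transition state would be central does not hold: the transition state is early.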